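Faced with `[CH:8]#[N+:3][CH2-:1].C/[CH:7]=[CH:9]/CC#N>>C[C@@H:7]1[CH:8]=[N:3][CH2:1][C@H:9]1CC#N`, the forecaster thought of the balance of bonds. Two new carbon-carbon bonds, C1-C9 and C8-C7, should form and no bond should break. The forecaster concluded that such a step should be strongly exothermic.

As drawn, from left to right, this step is a 1,3-dipolar cycloaddition of a nitrile ylide to an alkene.

In this reaction, partner A is `[CH:8]#[N+:3][CH2-:1]`, which bears C1, N3 and C8, and partner B is `C/[CH:7]=[CH:9]/CC#N`, which bears C7 and C9. N3 sits between C1 and C8 in partner A, with a formal positive charge on N3 and a formal negative charge on C1. C8 is joined to N3 by a triple bond. In partner B a double bond joins C7 to C9; C7 bears a methyl group and C9 a cyanomethyl group. The product `C[C@@H:7]1[CH:8]=[N:3][CH2:1][C@H:9]1CC#N` is a five-membered ring. Its ring runs through C7, C8, N3, C1 and C9, with a double bond between C8 and N3. C7-C9 drops to a single bond.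

The forecaster judged partner A a high-energy, electron-rich dipole that should have a small orbital gap to almost any alkene. It reasoned that neither the methyl group nor the cyanomethyl group would conjugate with the double bond, and that partner B should be essentially unactivated. The cost of bending the linear dipole was expected to dominate the barrier. The two alkyl-type arms should add a small electronic penalty. From these points the forecaster inferred one definite value for the activation enthalpy.

The forecaster argued that C1 should be the nucleophilic terminus of the dipole with the larger frontier-orbital coefficient; this is probably mistaken, as in a simple nitrile ylide that role usually falls to the other carbon, C8. The forecaster took C9 for the slightly more electrophilic end of the alkene, given its electron-withdrawing cyanomethyl arm; this too is probably mistaken, as such an arm tends to make the far carbon, C7, the more electrophilic one. On the forecaster's premises, C1-C9 was expected to be the tighter contact at the transition state, and C8-C7 was expected to be noticeably longer. The forecaster concluded that the strong exothermicity should place the transition state early.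

The calculation locates a saddle point with a single imaginary frequency of 401i cm-1, and the path has a single stage. Of the stretching of the two forming bonds in the imaginary mode, C8-C7 makes up 52%, and of the stretching of the two forming bonds in the imaginary mode, C1-C9 makes up 48%.

The geometry of the saddle point comes next. The optimised structure has a C8-C7 distance of 2.39 Å at the transition state; the forecast of 2.50 Å for C8-C7 turned out 0.11 Å too long, which counts as a hit. The second forming bond stands at a C1-C9 distance of 2.48 Å. The forecast of 2.20 Å for C1-C9 turned out 0.28 Å too short. C8-C7 at the transition state, 2.39 Å, is shorter than C1-C9, 2.48 Å. The forecast that C1-C9 would be the tighter contact does not hold. The ring then closes with a C8-C7 distance of 1.52 Å at the product end of the path and a C1-C9 distance of 1.55 Å.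

How far along the path does the saddle point lie? Charges are IAO charges and bond orders are Wiberg bond orders in the IAO basis, at B3LYP-D3(BJ)/def2-SVP. The bond order of C8-C7 at the transition state, 0.26, and that of C1-C9, 0.24, are about the same. C8-C7 stands at 26% of its change in bond order at the transition state, and C1-C9 stands at 24% of its change in bond order. Inside the partners, the same structure has a C7-C9 bond order of 1.65 and an N3-C1 bond order of 1.45. The two forming bonds have made 25% of their change in bond order on average. The blind forecast that the transition state would be early holds: the saddle point is early.

The frontier orbitals of the two partners offer the next view of the step, with the HOMO of partner A at -5.8 eV at B3LYP-D3(BJ)/def2-SVP and the HOMO of partner B at -7.4 eV at B3LYP-D3(BJ)/def2-SVP. The gap from the HOMO of partner B to the LUMO of partner A at B3LYP-D3(BJ)/def2-SVP, 7.0 eV, is larger than the gap from the HOMO of partner A to the LUMO of partner B at B3LYP-D3(BJ)/def2-SVP, 5.6 eV.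

Energies remain, and unless something else is named, an energy here is an enthalpy at ωB97M-V/def2-TZVP on geometries from B3LYP-D3(BJ)/def2-SVP in the gas phase and a barrier is counted from the separated molecules. The whole step carries a -70.6 kcal/mol reaction energy in enthalpy between the separate, relaxed molecules of the two sides at ωB97M-V/def2-TZVP//B3LYP-D3(BJ)/def2-SVP in the gas phase. Bending partner A into its saddle-point shape costs an electronic distortion energy of partner A of 11.5 kcal/mol at B3LYP-D3(BJ)/def2-SVP in the gas phase. For partner B the cost is an electronic distortion energy of partner B of 6.8 kcal/mol at B3LYP-D3(BJ)/def2-SVP in the gas phase. Set against these stands an electronic interaction energy of -11.9 kcal/mol between the two distorted partners at the transition state at B3LYP-D3(BJ)/def2-SVP in the gas phase. The climb itself appears first as a barrier of 6.3 kcal/mol in electronic energy above the separated molecules at B3LYP-D3(BJ)/def2-SVP in the gas phase. The calculation then arrives at a barrier of 10.0 kcal/mol in enthalpy above the separated molecules at ωB97M-V/def2-TZVP//B3LYP-D3(BJ)/def2-SVP in the gas phase. The blind forecast of 10.0 kcal/mol for the barrier in enthalpy above the separated molecules at ωB97M-V/def2-TZVP//B3LYP-D3(BJ)/def2-SVP in the gas phase turned out exactly right, which counts as a hit.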